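Let us put both reactions on the board and read them as drawn. Here is the 4-acetylphenyl member, `CC(=O)c1ccc(/[C:1](=[CH:5]/[CH:4]=[CH2:7])[CH:2]=[CH2:9])cc1>>CC(=O)c1ccc([C:1]2=[CH:2][CH2:9][CH2:7][CH:4]=[CH:5]2)cc1`, and here is the cyclopropyl member, `C1CC1/[C:1](=[CH:5]/[CH:4]=[CH2:7])[CH:2]=[CH2:9]>>C1CC1[C:1]1=[CH:2][CH2:9][CH2:7][CH:4]=[CH:5]1`. Apart from the group on C1, the two drawings are identical. Each shows an open chain of six carbons, running C9, C2, C1, C5, C4, C7, with three double bonds along it. The two ends of that chain join: C7-C9 is the new bond, and a ring closes. The new ring in the product has six carbons. Along the chain, the drawn bonds trade places. C2-C9 drops to a single bond, C1-C2 rises to a double bond, C5-C1 drops to a single bond, C4-C5 rises to a double bond, and C7-C4 drops to a single bond.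

Where does the varied group sit? It sits on C1, an interior atom of the chain. C1 takes on no new partner, yet two of its bonds change in the drawing. It stands two bonds from C9, with C2 between them, and three bonds from C7.

Two questions are open on the board. How high is the barrier in each member? And what does exchanging 4-acetylphenyl for cyclopropyl do at the transition state and at the end of the step?

We fix our terms before we write any energy: unless the sentence names something else, read every energy as electronic energy at ωB97M-V/def2-TZVP on geometries from B3LYP-D3(BJ)/def2-SVP in the gas phase and every barrier as measured from the reactant at its lowest located minimum. Now the barrier itself: from the 4-acetylphenyl member to the cyclopropyl member the barrier in electronic energy above the reactant at its lowest located minimum at ωB97M-V/def2-TZVP//B3LYP-D3(BJ)/def2-SVP in the gas phase goes up by 1.3 kcal/mol, from 29.2 kcal/mol to 30.5 kcal/mol.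

Next we turn to the transition states, setting one member beside the other. The bond that forms is C7-C9. How long is it at each saddle point? In the optimised structures, C7-C9 at the transition state of the 4-acetylphenyl member, 2.26 Å, and that bond at the transition state of the cyclopropyl member, 2.26 Å, are about the same. To place each saddle point along the path, we need a scale for the bonds: the bond orders are of Wiberg's kind, in the IAO basis, at B3LYP-D3(BJ)/def2-SVP. On that scale, the transition state is central in both members.

Where does the step end? In the calculation, the reaction energy in electronic energy between the reactant and the product, each at its lowest located minimum at ωB97M-V/def2-TZVP//B3LYP-D3(BJ)/def2-SVP in the gas phase for the 4-acetylphenyl member, -21.0 kcal/mol, is lower than that for the cyclopropyl member, -19.7 kcal/mol.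

We take one last look at the two barriers: the barrier in electronic energy above the reactant at its lowest located minimum at B3LYP-D3(BJ)/def2-SVP in the gas phase for the 4-acetylphenyl member, 26.6 kcal/mol, is lower than that for the cyclopropyl member, 28.0 kcal/mol.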